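`O=[N+]([O-])c1ccc[c:7]([C:8](=O)[N:4]=[N+:3]=[N-:2])c1`

The ring carbon C7 carries the carbonyl carbon C8. C8 holds its carbonyl oxygen and the azide chain N4, N3, N2, with N4 as the nitrogen on C8. A nitro group stands on the same benzene ring, meta to C7, and no reacting atom belongs to it.

The step as drawn is `O=[N+]([O-])c1ccc[c:7]([C:8](=O)[N:4]=[N+:3]=[N-:2])c1>>[N:2]#[N:3].O=[N+]([O-])c1ccc[c:7]([N:4]=[C:8]=O)c1`.

As drawn, from left to right, this step is a Curtius rearrangement.

Which bonds change? Comparing the two sides of the drawing, C7-N4 forms, C7-C8 breaks and N4-N3 breaks. The aryl ring thus moves from carbon to nitrogen, and N2 and N3 leave as a separate molecule. C8-N4 rises to a double bond, and N2-N3 to a triple bond. All of this happens in the same step, between one reactant and two products.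

How high is the saddle point between these two ends, and is that height one number or several? Any height needs a convention. The level here is ωB97M-V/def2-TZVP//B3LYP-D3(BJ)/def2-SVP in the gas phase and the kind of energy electronic energy, save where another is named; a barrier is measured from the reactant at its lowest located minimum. The saddle point carries a barrier in electronic energy above the reactant at its lowest located minimum at ωB97M-V/def2-TZVP//B3LYP-D3(BJ)/def2-SVP in the gas phase that comes to 32.0 kcal/mol.

What becomes of that figure once the vibrations of the molecule enter? The first correction brings a barrier in electronic energy with zero-point energy above the reactant at its lowest located minimum at ωB97M-V/def2-TZVP//B3LYP-D3(BJ)/def2-SVP in the gas phase that comes to 28.7 kcal/mol. Next comes a barrier in enthalpy above the reactant at its lowest located minimum at ωB97M-V/def2-TZVP//B3LYP-D3(BJ)/def2-SVP in the gas phase that comes to 29.3 kcal/mol.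

And once the thermal terms are carried through to a free energy? The calculation then yields a barrier in free energy (harmonic, 1 atm) above the reactant at its lowest located minimum at ωB97M-V/def2-TZVP//B3LYP-D3(BJ)/def2-SVP in the gas phase that comes to 27.4 kcal/mol. A separate handling of the soft vibrations yields a barrier in free energy (low modes after Grimme, 1 atm) above the reactant at its lowest located minimum at ωB97M-V/def2-TZVP//B3LYP-D3(BJ)/def2-SVP in the gas phase that comes to 27.9 kcal/mol.

One choice remains open, the standard state. A standard state is the reference concentration of the dissolved species at which a free energy is quoted. The harmonic route now arrives at a barrier in free energy (harmonic, 1 M) above the reactant at its lowest located minimum at ωB97M-V/def2-TZVP//B3LYP-D3(BJ)/def2-SVP in the gas phase that comes to 27.4 kcal/mol. The other route arrives at a barrier in free energy (low modes after Grimme, 1 M) above the reactant at its lowest located minimum at ωB97M-V/def2-TZVP//B3LYP-D3(BJ)/def2-SVP in the gas phase that comes to 27.9 kcal/mol.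

Does the number also depend on the method that evaluates the energy? The geometries can stay as they are while only the energy is evaluated anew. Keeping the structures of the saddle point and of the minima on both sides as B3LYP-D3(BJ)/def2-SVP gave them, the barrier in electronic energy above the reactant at its lowest located minimum in the gas phase is 41.3 kcal/mol at B3LYP-D3(BJ)/def2-SVP, 36.1 kcal/mol at B3LYP-D3(BJ)/6-31G(d), 34.5 kcal/mol at B3LYP-D3(BJ)/def2-TZVP, 36.9 kcal/mol at ωB97X-D/def2-TZVP and 32.0 kcal/mol at ωB97M-V/def2-TZVP.

How does each of these stand against the level that produced the geometries? With the functional kept, set against B3LYP-D3(BJ)/def2-SVP, B3LYP-D3(BJ)/6-31G(d)//B3LYP-D3(BJ)/def2-SVP lowers the barrier, counted from the reactant at its lowest located minimum, by 5.2 kcal/mol, both in electronic energy in the gas phase. The second basis set offers a further comparison: set against B3LYP-D3(BJ)/def2-SVP, B3LYP-D3(BJ)/def2-TZVP//B3LYP-D3(BJ)/def2-SVP lowers the barrier, counted from the reactant at its lowest located minimum, by 6.8 kcal/mol, both in electronic energy in the gas phase. With another functional, set against B3LYP-D3(BJ)/def2-SVP, ωB97X-D/def2-TZVP//B3LYP-D3(BJ)/def2-SVP lowers the barrier, counted from the reactant at its lowest located minimum, by 4.4 kcal/mol, both in electronic energy in the gas phase.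

Where does the step lead? The path ends at `N#N` and `O=C=Nc1cccc([N+](=O)[O-])c1`.

The path shows a reaction energy in electronic energy between the minima at the two ends of the path at B3LYP-D3(BJ)/def2-SVP in the gas phase that comes to -46.5 kcal/mol.

The step has a reaction energy in electronic energy between the minima at the two ends of the path at ωB97M-V/def2-TZVP//B3LYP-D3(BJ)/def2-SVP in the gas phase that comes to -54.5 kcal/mol.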